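Let us start with what is drawn. The reactant is `C=CN1NC1=C`, with labels `C=[CH:4][N:7]1[C:1](=C)[NH:9]1`. It has a three-membered ring made of C1, N7 and N9. C1 carries a methylene group outside the ring through a double bond. N7 carries the vinyl group, attached through C4, and N9 carries a hydrogen. In the product, `C=[CH:4][N@H+:9]1[C:1](=C)[N-:7]1`, the same ring is still there, and the vinyl group now sits on N9, which keeps its hydrogen and is drawn with a positive charge, while N7 is left with two ring bonds and a negative charge.

So the bookkeeping is short. N7-C4 breaks and N9-C4 forms, in the same step, and the vinyl carbon moves from one ring nitrogen to its neighbour.

Now we put the questions on the board. How high is the barrier for this shift? How does that number read when other levels are applied to the same set of optimised structures? And by how much does each of them stand away from the level that found the geometries?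

Here we need an energy, and we write down the convention: the level is B3LYP-D3(BJ)/def2-SVP in the gas phase and the energies are given in electronic energy, unless something else is named; a barrier is counted from the minimum at the reactant end of the path.

For the barriers, keeping the structures of the saddle point and of the minima on both sides as B3LYP-D3(BJ)/def2-SVP gave them, the barrier in electronic energy above the minimum at the reactant end of the path in the gas phase is 66.8 kcal/mol at B3LYP-D3(BJ)/def2-SVP, 66.4 kcal/mol at B3LYP/def2-SVP, 65.2 kcal/mol at M06-2X/def2-TZVP and 65.3 kcal/mol at ωB97M-V/def2-TZVP.

Next we write the reaction energies, in the same order of levels. The geometry's own level yields a reaction energy in electronic energy between the minima at the two ends of the path at B3LYP-D3(BJ)/def2-SVP in the gas phase that comes to 16.9 kcal/mol. Beside it we note a reaction energy in electronic energy between the minima at the two ends of the path at B3LYP/def2-SVP//B3LYP-D3(BJ)/def2-SVP in the gas phase that comes to 17.4 kcal/mol. Then comes a reaction energy in electronic energy between the minima at the two ends of the path at M06-2X/def2-TZVP//B3LYP-D3(BJ)/def2-SVP in the gas phase that comes to 16.5 kcal/mol. The fourth entry is a reaction energy in electronic energy between the minima at the two ends of the path at ωB97M-V/def2-TZVP//B3LYP-D3(BJ)/def2-SVP in the gas phase that comes to 16.7 kcal/mol.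

That leaves the shifts of the barrier, one level at a time. To begin, set against B3LYP-D3(BJ)/def2-SVP, B3LYP/def2-SVP//B3LYP-D3(BJ)/def2-SVP moves the barrier, counted from the minimum at the reactant end of the path, by 0.3 kcal/mol, which counts as about the same, both in electronic energy in the gas phase. Then, set against B3LYP-D3(BJ)/def2-SVP, M06-2X/def2-TZVP//B3LYP-D3(BJ)/def2-SVP lowers the barrier, counted from the minimum at the reactant end of the path, by 1.6 kcal/mol, both in electronic energy in the gas phase. And for the remaining level, set against B3LYP-D3(BJ)/def2-SVP, ωB97M-V/def2-TZVP//B3LYP-D3(BJ)/def2-SVP lowers the barrier, counted from the minimum at the reactant end of the path, by 1.4 kcal/mol, both in electronic energy in the gas phase.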